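`[Au+:3]<-1(<-[P:2](C(C)(C)C)(C(C)(C)C)c2ccccc2-c2ccccc2)<-[CH:5]#[C:1]1CN[C:4](=[O:6])/C(C)=C/C1=C(C)C(=O)C(=C(C)C1=O)Cc1cccnc1`

You asked what this gold complex does next, and the answer opens with the groups next to the metal. Au3 holds a phosphine through P2 and a terminal alkyne through C5 and C1, as the step shows: `[Au+:3]<-1(<-[P:2](C(C)(C)C)(C(C)(C)C)c2ccccc2-c2ccccc2)<-[CH:5]#[C:1]1CN[C:4](=[O:6])/C(C)=C/C1=C(C)C(=O)C(=C(C)C1=O)Cc1cccnc1>>[Au:3](/[CH:5]=[C:1]1/[O:6][C:4](/C(=C/C2C(=O)C(=C(Cc3cnccc3)C(C=2C)=O)C)C)=[NH+]C1)<-[P:2](C(C)(C)C)(C(C)(C)C)c1ccccc1-c1ccccc1`. Arrows in the drawing mark ligand atoms that lend electrons to the metal, and neighbouring carbons with arrows are held side-on as one unit. At the start Au3 holds a biphenylyl di-tert-butylphosphine. The neural network potential OrbMol v2 gave energies and structures.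

Now follow the alkyne away from the metal. C1 carries a methylene group, and that methylene is bonded to the nitrogen of a secondary amide, whose carbon C4 holds O6. Behind C4 sits a methyl-bearing alkene, and at its end a dimethylbenzoquinone with a pyridylmethyl group. The step is the closure of a five-membered ring by an amide oxygen on a gold-bound alkyne. As drawn, C1-O6 forms, and Au3-C1 breaks. The new ring contains C1, O6, C4, the amide nitrogen and the methylene. Gold remains on C5, which becomes a vinyl carbon outside that ring, and the ring nitrogen ends up with the formal plus charge. The whole is a singly charged cation, taken without a counterion.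

The drawing leaves some questions open. How does the metal sit on the alkyne at each stage? Au3-C1 is 2.33 Å in the starting form, 2.70 Å at the top of the barrier and 3.00 Å in the final form. In the starting form Au3-C5 is 2.27 Å, at the top of the barrier 2.12 Å, in the final form 2.06 Å. How far apart are the reacting atoms as the ring forms? C1-O6 goes from 2.11 Å at the top of the barrier to 1.47 Å in the final form. What happens to the alkyne and the carbonyl? C5-C1 is 1.22 Å in the starting form, 1.24 Å at the top of the barrier and 1.31 Å in the final form. O6-C4 moves from 1.22 Å in the starting form to 1.23 Å at the top of the barrier and to 1.29 Å in the final form. How does the gold sit on the alkyne carbons, and does phosphorus stay opposite C5? At the top of the barrier the angle Au3-C5-C1 comes to 104°; it is 78° in the starting form and 124° in the final form. At the top of the barrier the angle P2-Au3-C5 is 177°, in the final form 175°.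

OrbMol v2 was fitted to ωB97M-V/def2-TZVPD, and a small network taught at this level on similar steps corrected its electronic energies. Now for the energies of the step. Energies are gas-phase electronic energy, measured from the starting minimum. This step has a barrier of 16.2 kcal/mol. The path began from one initial conformer. The second minimum sits 1.5 kcal/mol above the first. The final form faces a barrier of 14.7 kcal/mol for the way back.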